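The case is a small one, and its structures carry most of what can be said at the start. The reaction as drawn is `F[C:2]([CH:1]=[CH2:6])=[CH2:4].Fc1cc(F)cc(C[CH:7]=[O:8])c1>>Fc1cc(F)cc(C[C@@H:7]2[CH2:6][CH:1]=[C:2](F)[CH2:4][O:8]2)c1`. In the first molecule, fluorine sits on C2, an inner carbon of the diene, and C2 carries the methylene end C4 by its double bond. The neighbouring inner carbon C1 bears a hydrogen and is doubly bonded to the second methylene end, C6. In the second molecule, C7 is the aldehyde carbon and O8 its oxygen. C7 also bears a hydrogen and a methylene group, and that group links it to a benzene ring with two fluorine atoms.

The step drawn here, read from left to right, is a hetero-Diels-Alder reaction of a diene with a heterodienophile.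

Two bonds form, C6-C7 and C4-O8. C1-C2 rises to a double bond, while C6-C1, C2-C4 and C7-O8 each drop to a single bond. The product is a six-membered ring containing O8, with the fluorine still on C2 and the benzylic side chain on C7.

How high is the saddle point of this step? Which quantity is meant when a barrier is quoted for it? Each number in the discussion that comes now belongs to one and the same saddle point.

What follows is electronic energy at ωB97M-V/def2-TZVP on geometries from B3LYP-D3(BJ)/def2-SVP in the gas phase, with each barrier counted from the separated molecules, wherever nothing else is named. The bare electronic energy yields a barrier that comes to 26.6 kcal/mol in electronic energy above the separated molecules at ωB97M-V/def2-TZVP//B3LYP-D3(BJ)/def2-SVP in the gas phase. Including the zero-point term, the calculation arrives at a barrier that comes to 28.9 kcal/mol in electronic energy with zero-point energy above the separated molecules at ωB97M-V/def2-TZVP//B3LYP-D3(BJ)/def2-SVP in the gas phase.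

The enthalpy of activation is the enthalpy difference between the transition state and the starting molecules: electronic energy plus zero-point and thermal energy, plus the pressure-volume term. For this step the calculation has a barrier that comes to 27.8 kcal/mol in enthalpy above the separated molecules at ωB97M-V/def2-TZVP//B3LYP-D3(BJ)/def2-SVP in the gas phase.

The harmonic treatment of the free energy comes next, with a barrier that comes to 43.9 kcal/mol in free energy (harmonic, 1 atm) above the separated molecules at ωB97M-V/def2-TZVP//B3LYP-D3(BJ)/def2-SVP in the gas phase. Handling the low modes after Grimme brings a barrier that comes to 44.0 kcal/mol in free energy (low modes after Grimme, 1 atm) above the separated molecules at ωB97M-V/def2-TZVP//B3LYP-D3(BJ)/def2-SVP in the gas phase.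

The remaining choice is the standard state. The harmonic treatment then shows a barrier that comes to 42.0 kcal/mol in free energy (harmonic, 1 M) above the separated molecules at ωB97M-V/def2-TZVP//B3LYP-D3(BJ)/def2-SVP in the gas phase. The Grimme treatment shows a barrier that comes to 42.1 kcal/mol in free energy (low modes after Grimme, 1 M) above the separated molecules at ωB97M-V/def2-TZVP//B3LYP-D3(BJ)/def2-SVP in the gas phase.

Where does the step lead?

The path ends with a -19.0 kcal/mol reaction energy in electronic energy between the minima at the two ends of the path at B3LYP-D3(BJ)/def2-SVP in the gas phase. The step closes with a -20.4 kcal/mol reaction energy in electronic energy between the minima at the two ends of the path at ωB97M-V/def2-TZVP//B3LYP-D3(BJ)/def2-SVP in the gas phase.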